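`C/[C-:6]=[NH+:3]/[C:9](=O)O.[H][H]`

Let us put the bonds on the board. Two bonds have to be made: C6-Ha forms and C9-Hb forms. Two have to go: Ha-Hb breaks and N3-C9 breaks. The whole change, with labels, is `C/[C-:6]=[NH+:3]/[C:9](=O)O.[H][H]>>[H]/[N:3]=[CH:6]\C.O=[CH:9]O`.

Now the structures themselves. The one partner is `C/[C-:6]=[NH+:3]/[C:9](=O)O`. Its carbon C6 carries a methyl group and a formal negative charge, and it is drawn with a double bond to N3. N3 carries a hydrogen, a formal positive charge and the carboxylic acid group, whose carbon is C9. The other partner is dihydrogen, `[H][H]`. On the product side we have an imine, `[H]/[N:3]=[CH:6]\C`, in which C6 holds Ha, and formic acid, `O=[CH:9]O`, in which C9 holds Hb. So the dihydrogen is shared out between two carbons that both sit on N3, and the acid group leaves N3 in the same step.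

We count the reacting atoms around: C6, N3, C9, Hb, Ha, and back to C6. That is a ring of five atoms at the transition state.

What do we want to know? How high is the barrier? Where on the path does the transition state lie? And do the four bonds change as a group, or does one of them keep its own time?

Two conventions go up in the corner of the board. On the energies, energies are given in electronic energy at B3LYP-D3(BJ)/def2-SVP in the gas phase, unless something else is named, and a barrier is counted from the complex of the two partners. On the bonds, by bond order is meant the Wiberg bond order in the IAO basis.

We walk from the reactant end and stop at the top of the profile, with an eye on all four distances in the ring. There the calculation shows that at 30% of the stretch of the path in which the bonds change the electronic energy at B3LYP-D3(BJ)/def2-SVP in the gas phase is 39.9 kcal/mol above the complex of the two partners, with C6-Ha at 1.52 Å (bond order 0.37), C9-Hb at 1.69 Å (0.27), Ha-Hb at 0.95 Å (0.52), N3-C9 at 1.57 Å (0.75). As for where we stand, the transition state lies at 30% of the stretch of the path in which the bonds change. Counted by the bonds, judged by how far the bond changes have come, the transition state is early.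

For the height of the climb the calculation gives a barrier of 39.9 kcal/mol in electronic energy above the complex of the two partners at B3LYP-D3(BJ)/def2-SVP in the gas phase. With the second functional on the same geometry it gives a barrier of 43.7 kcal/mol in electronic energy above the complex of the two partners at ωB97M-V/def2-TZVP//B3LYP-D3(BJ)/def2-SVP in the gas phase.

Next comes the question of sequence. The bond to watch is the one between N3 and the acid carbon, set against the bonds of the two hydrogens. The calculation finds that along the path N3-C9 lags behind Ha-Hb. On the side of the imine carbon, along the path C6-Ha changes before N3-C9. On the side of the acid carbon, along the path C9-Hb changes before N3-C9. Does that make two separate events with a rest between them? In the calculation, the path runs in one stage.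

What remains is the far end of the stretch. There we look at the two fragments, the imine and the formic acid, and at the distance between N3 and C9 that used to hold them as one molecule. The calculation shows that at 99% of the stretch of the path in which the bonds change the electronic energy at B3LYP-D3(BJ)/def2-SVP in the gas phase is -16.8 kcal/mol above the complex of the two partners, with C6-Ha at 1.11 Å (bond order 0.91), C9-Hb at 1.12 Å (0.88), Ha-Hb at 2.22 Å (0.00), N3-C9 at 2.10 Å (0.17).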